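`CN=[C:2]=[N:4]C.c1ccc([C:6](=[O:7])[OH:1])nc1`

N4-H1 forms, C2-O7 forms and O1-H1 breaks. The drawing they belong to is `CN=[C:2]=[N:4]C.c1ccc([C:6](=[O:7])[OH:1])nc1>>C/N=[C:2](/[NH:4]C)[O:7][C:6](c1ccccn1)=[O:1]`. As drawn, from left to right, this step is an addition of a carboxylic acid to a carbodiimide over a ring of six, giving the O-acylisourea. Left side, two molecules. `CN=[C:2]=[N:4]C` is the carbodiimide: C2 sits between two nitrogens, double-bonded to both, and each nitrogen carries a methyl group; one of the two is N4. `[O:7]=[C:6]([OH:1])c1ccccn1` is the acid: a pyridine ring whose carbon next to the ring nitrogen carries C6, where O7 is the double-bonded oxygen and O1 the hydroxyl oxygen, with H1 on O1. Right side, one molecule: `C/N=[C:2](/[NH:4]C)[O:7][C:6](=[O:1])c1ccccn1`. H1 passes from O1 to N4, so O1-H1 breaks and N4-H1 forms. C2-O7 is the new bond that joins the two molecules. N4-C2 drops to a single bond. O7-C6 drops to a single bond as well, and C6-O1 rises to a double bond. On the product side C2 has three neighbours: O7, N4 and the other nitrogen, which is double-bonded to it. N4 has a methyl group, the former H1 and C2 around it. O7 links C2 to C6, and C6 carries the pyridine ring. Electronic energies in the gas phase are used throughout; both levels are run on one set of geometries, from B3LYP-D3(BJ)/def2-SVP; by reaction energy is meant the difference between the separate, relaxed molecules of the two sides. From B3LYP/def2-SVP to B3LYP-D3(BJ)/def2-SVP this step's reaction energy goes from -16.3 kcal/mol to -21.4 kcal/mol: a shift of -5.1 kcal/mol. In this class, with 49 steps counted, shifts run from -6.6 kcal/mol to -4.8 kcal/mol in eight cases of ten, with a median of -5.4 kcal/mol; among those counted, this step lies inside that span. For a further step of this class, take 5.4 kcal/mol off the value at B3LYP/def2-SVP, and the result estimates its reaction energy at B3LYP-D3(BJ)/def2-SVP, with a margin of 1.2 kcal/mol, that span's farthest reach from its median; what the margin covers is the shift's spread among the counted steps, not the error of either level. This step by the rule: -16.3 kcal/mol less 5.4 kcal/mol comes to -21.7 kcal/mol, against -21.4 kcal/mol at B3LYP-D3(BJ)/def2-SVP, 0.3 kcal/mol away, inside the margin.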